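Drawn structures: `s1c(ccc1Cl)[C@H]1C(=C(c2ccccc2)OC(N)=C1[C:7]#[CH:4])C(OCC)=O.c1c([N:9]=[N+:1]=[N-:6])ccc(OC)c1>>c1(ccccc1)C1=C(C(=O)OCC)[C@@H](C(=C(N)O1)[c:7]1[n:6][n:1][n:9](-c2ccc(OC)cc2)[cH:4]1)c1sc(Cl)cc1`. The substrate carries its alkyne on a ring of six atoms, one of them oxygen. Around that ring sit an amino group, a phenyl group, an ethyl ester and a chlorothiophene. Now the labels. C7 is the alkyne carbon bonded to the ring, and C4 is the terminal carbon with its hydrogen. In the anisyl azide, N9 is bonded to the aryl ring, N1 is the middle nitrogen and N6 is the terminal one. Between the two sides, C4-N9 and C7-N6 form. In the product C4, C7, N6, N1 and N9 all belong to the new ring, and the amino group, the ester and the chlorothiophene stand as drawn on the left.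

As drawn, the step is a cycloaddition of an azide to a terminal alkyne that gives the 1,4-triazole.

The forecaster saw the structures, the changing bonds, the method and the questions, and no number. The forecaster reasoned that bending the nearly linear azide and alkyne would make up much of the barrier. The forecaster concluded that the substituents should change the barrier only modestly. The forecaster expected no strong polar acceleration because it judged both partners fairly electron-rich. The forecaster reasoned that the amino enol ether would push density toward C4, while N6 would be the electrophilic end of the azide. In the forecaster's view this regiochemistry would be the unmatched one. For the geometry, the forecaster reasoned that C7-N6 should be the shorter forming bond because N6 would be unencumbered and would carry the larger orbital involvement. The forecaster reasoned that C4-N9 should be the longer one because N9 would bear the aryl group and would have to rehybridise.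

Energies next. A neural network potential named OrbMol v2 yielded the structures and energies. The potential was built to copy ωB97M-V with def2-TZVPD. Energies and geometries both include a correction from a small network taught on similar steps at the potential's target DFT level. Barriers count from the complex of the two partners, as gas-phase electronic energy.

For the height of this step, the computation finds a barrier that comes to 33.3 kcal/mol. The blind guess of 21.0 kcal/mol for the barrier lay 12.3 kcal/mol too low. The step as a whole comes with an energy of reaction of -62.6 kcal/mol between the minima at either end. A single conformer and arrangement of the partners was followed, and a lower one may exist.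

On to the bonds, where GFN2-xTB gave both the charges and the Wiberg bond orders. The optimised product has C4-N9 at 1.35 Å at the path's product end and C7-N6 measuring 1.37 Å at the product end of the path.

Now the saddle point, starting with the old multiple bonds. The alkyne unit there shows a bond order of 2.51 for C4-C7 at the transition state. The azide unit shows a bond order of 1.44 for N9-N1 and a bond order of 2.08 for N1-N6.

Then the forming bonds, one at a time. The bond to the terminal alkyne carbon has a bond order of 0.25 for C4-N9, with a C4-N9 length of 2.10 Å at the transition state. The forecast of 2.20 Å for C4-N9 proved 0.10 Å too long. The bond to the ring-bound alkyne carbon has a bond order of 0.23 for C7-N6, with a C7-N6 separation of 2.23 Å at the transition state. The forecast of 2.07 Å for C7-N6 proved 0.16 Å too short. Not drawn is a hydrogen bond at the end, from a hydrogen on nitrogen to N6.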